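The acetoxy member is `C[N+:7](=[CH2:9])[N-:1]C(=O)C(F)(F)F.CC(=O)O[CH:2]=[CH2:6]>>CC(=O)O[C@@H:2]1[N:1](C(=O)C(F)(F)F)[N:7](C)[CH2:9][CH2:6]1`, and the cyclopropyl member is `C[N+:7](=[CH2:9])[N-:1]C(=O)C(F)(F)F.C1CC1[CH:2]=[CH2:6]>>C[N:7]1[CH2:9][CH2:6][C@H:2](C2CC2)[N:1]1C(=O)C(F)(F)F`. The pair shown is made of two reactions of a single class: each time, from left to right as drawn, a 1,3-dipolar cycloaddition of an azomethine imine to an alkene.

Both members have one azomethine imine on the left-hand side, `C[N+:7](=[CH2:9])[N-:1]C(=O)C(F)(F)F`. In it N7 carries a methyl group and a formal positive charge and is joined by a double bond to the methylene carbon C9; N1, bonded to N7, carries a trifluoroacetyl group and a formal negative charge. Beside it on the left-hand side, each member has a monosubstituted alkene with the double bond C2-C6, in which C6 is the terminal methylene carbon and C2 bears the substituent. The right-hand side of each member is one molecule with a five-membered ring of two nitrogen and three carbon atoms. Around this ring the atoms run N1, N7, C9, C6, C2. C9-C6 is a new bond, and N1-C2 is a new bond. C9-N7 drops to a single bond, as does C6-C2, and the formal charges on N1 and N7 are gone. The one group changed is the substituent on C2. In the acetoxy member it is the acetoxy group, attached through its ester oxygen; in the cyclopropyl member it is the cyclopropyl group, attached through a carbon of its three-membered ring. On the left-hand side this group stands on the alkene carbon C2, next to C6; on the right-hand side it stands on the same atom, now a member of the five-membered ring bonded to N1 and C6.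

The four reaction energies are electronic energies, computed at B3LYP-D3(BJ)/def2-SVP; lower means more negative or less positive, and a lower member is named only where the two differ by more than 1.0 kcal/mol; the four numbers rest on the structures optimised in the gas phase; one definition serves both members: right-hand side less left-hand side, taken between the separate, relaxed molecules of the two sides. In the gas phase the reaction energy of the acetoxy member is -47.4 kcal/mol and that of the cyclopropyl member -44.9 kcal/mol; the acetoxy member's reaction energy is the lower of the two, by 2.5 kcal/mol. The acetoxy member's reaction energy in a conductor-like polarizable continuum model of acetonitrile amounts to -42.9 kcal/mol, the cyclopropyl member's to -40.6 kcal/mol: the acetoxy member is lower in reaction energy by 2.3 kcal/mol. On paper, the cyclopropyl member's reaction forwards and the acetoxy member's backwards add up to an exchange, whose energy is the cyclopropyl member's reaction energy less the acetoxy member's. Between the gas phase and the conductor-like model of acetonitrile the shifts in reaction energy are +4.5 kcal/mol for the acetoxy member, +4.3 kcal/mol for the cyclopropyl member; the difference was +2.5 kcal/mol and becomes +2.3 kcal/mol: a change of 0.2 kcal/mol. From 303 reactions of this class 288 pairs were formed and counted: a pair's difference changes by a median of 0.8 kcal/mol, against 5.5 kcal/mol for a reaction energy alone, both as sizes; in eight pairs out of ten the change is 1.6 kcal/mol or less; for the 200 pairs that can be ranked in the gas phase, the ranking in the conductor-like model of acetonitrile is the same in 165, reversed in 3 and too close to call in 32; the pairs counted for the class include this pair. For one more pair from the class, carry the difference in the gas phase over unchanged; eight times out of ten the difference in the conductor-like model of acetonitrile lies within 1.6 kcal/mol of that; the lower member stays the lower in 165 of 200 pairs that can be ranked; a difference changes by 0.8 kcal/mol in the median, a reaction energy on its own shifts by 5.5 kcal/mol: at least twice as much; what is measured is the change of medium, not the error of the continuum model. Held against that rule, this pair's difference changes by 0.2 kcal/mol, within the rule's 1.6 kcal/mol; the ranking is the same both times: the acetoxy member lies lower in the gas phase and in the conductor-like model of acetonitrile.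

How often such an estimate holds was counted on some computed cases of the class; for further cases it may hold less often.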